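Start with what the drawing of `[H]/N=C/[C:2](=[CH2:7])[CH2:3][CH2:6][NH2:8]` shows. C2 is the branching carbon: it carries an aldimine group, a terminal methylene C7 through a double bond, and a two-carbon chain C3, C6 that ends in the primary amine N8. H8 is one of the hydrogens on N8. Counting H8, N8, C6, C3, C2 and C7 gives six atoms, and at the transition state these reacting atoms form a ring of six. The products are `[H]/N=C/[C:2]([CH3:7])=[CH2:3]` and `[NH:8]=[CH2:6]`. To get there, C7-H8 forms, N8-H8 breaks and C3-C6 breaks. In the drawn structures C6-N8 rises to a double bond, C3-C2 rises to a double bond, and C2-C7 drops to a single bond. What was the methylene C7 ends as a methyl group, and the aldimine group stays on C2 throughout.

From the structures alone, the forecaster pictured the hydrogen being handed across the six-membered arrangement while the chain lets go. It reasoned that all of this would happen in one cyclic motion, so no intermediate was expected. The forecaster argued that the price should be steep, since a carbon-carbon bond and a nitrogen-hydrogen bond are given up against a new carbon-hydrogen bond and the imine double bond. The forecaster thought the aldimine group on C2 would help only slightly. On timing, the forecaster judged the hydrogen transfer to be the easier motion, so the new bond to C7 should change ahead of the cleavage of the chain. The forecaster assumed that the saddle point would still sit about midway.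

Now to the path itself, with two conventions laid down beforehand. For the energies, the level is B3LYP-D3(BJ)/def2-SVP in the gas phase and the energies are given in electronic energy, unless something else is named; a barrier is counted from the minimum at the reactant end of the path. For the bonds, by bond order is meant the Wiberg bond order in the IAO basis, by charge the IAO charge.

The place to look at the start is the gap between H8 and C7, next to the two bonds that have to go. In the calculation, 4% into the stretch of the path in which the bonds change, the electronic energy at B3LYP-D3(BJ)/def2-SVP in the gas phase stands at 15.7 kcal/mol above the minimum at the reactant end of the path; C7-H8 is 2.10 Å long (bond order 0.03), N8-H8 is 1.02 Å long (0.90), C3-C6 is 1.77 Å long (0.86).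

What does the top of the hill cost? The computed path shows a 43.9 kcal/mol barrier in electronic energy above the minimum at the reactant end of the path at B3LYP-D3(BJ)/def2-SVP in the gas phase. On the same geometries the second method gives a 51.1 kcal/mol barrier in electronic energy above the minimum at the reactant end of the path at ωB97M-V/def2-TZVP//B3LYP-D3(BJ)/def2-SVP in the gas phase. As to that height, the blind forecast of 44.0 kcal/mol for the barrier in electronic energy above the minimum at the reactant end of the path at B3LYP-D3(BJ)/def2-SVP in the gas phase came out 0.1 kcal/mol too high, which counts as a hit.

Where on the path does the top lie? By the calculation, the transition state comes at 49% of the stretch of the path in which the bonds change. On its location, the blind forecast that the transition state would be central holds: judged by how far the bond changes have come, the transition state is central.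

How do the three bonds share the work? For the hydrogen's two partners, N8-H8 and C7-H8 are about equally far along at the transition state. Concerning the sequence, the blind forecast that C7-H8 would change before C3-C6 along the path stays open: the calculation does not settle it.

Is there any stop along the way? The forecast that the path would run in one stage holds: the path has a single stage.

What remains is the product end, where the thing to check is whether the former H8 sits on C7 and how far apart C3 and C6 stand. There, 98% into the stretch of the path in which the bonds change, the electronic energy at B3LYP-D3(BJ)/def2-SVP in the gas phase stands at 22.9 kcal/mol above the minimum at the reactant end of the path; C7-H8 is 1.11 Å long (bond order 0.89), N8-H8 is 1.98 Å long (0.05), C3-C6 is 2.63 Å long (0.04).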